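Before any energy, what do the drawn structures settle by themselves? The reaction of the 3-fluorophenyl member is `C[N+:8](=[CH2:3])[CH2-:1].C[C:9]#[C:7]c1cccc(F)c1>>C[N:8]1[CH2:3][C:9](C)=[C:7](c2cccc(F)c2)[CH2:1]1`. C1 and C3 are methylene ends, both bonded to N8, which also carries a methyl group. On the alkyne, C9 bears a methyl group and C7 bears the aryl ring. C3-C9 forms and C1-C7 forms. The product `C[C:9]1=[C:7](c2cccc(F)c2)[CH2:1][N:8](C)[CH2:3]1` holds a five-membered ring. The second alkyne is `C[C:9]#[C:7]c1c(F)c(F)c(F)c(F)c1F`, where pentafluorophenyl stands in the place of 3-fluorophenyl. That group sits on C7, an atom that gains a bond.

What might five fluorines do there? The forecaster reasoned that the ylide would be the electron-rich partner and that the alkyne would supply the empty orbital. The forecaster expected the five fluorines to pull that empty orbital substantially lower and to speed attack by the ylide. The two ortho fluorines should work against this at C7, and the forecaster mistakenly thought that they would twist the ring out of conjugation, though an aryl ring stays conjugated with a triple bond at any rotation. The forecaster judged that the electronic effect would outweigh the ortho fluorines, and that the pentafluorophenyl alkyne should react with the lower barrier. It expected the ortho fluorines to trim that advantage, and it guessed a size for the gap.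

The level is ωB97M-V/def2-TZVP//B3LYP-D3(BJ)/def2-SVP in the gas phase, the energies are given in electronic energy and a barrier is counted from the complex of the two partners, unless something else is named. The blind forecast that the pentafluorophenyl member would have the lower barrier holds: the barrier in electronic energy above the complex of the two partners at ωB97M-V/def2-TZVP//B3LYP-D3(BJ)/def2-SVP in the gas phase for the 3-fluorophenyl member, 5.6 kcal/mol, is higher than that for the pentafluorophenyl member, 3.8 kcal/mol. As for the size of the gap, the blind forecast of 2.5 kcal/mol for the gap by which the pentafluorophenyl member would lie below the other, both barriers taken in electronic energy above the complex of the two partners at ωB97M-V/def2-TZVP//B3LYP-D3(BJ)/def2-SVP in the gas phase, came out 0.7 kcal/mol too large, which counts as a hit. The barrier in electronic energy above the complex of the two partners at ωB97M-V/def2-TZVP//B3LYP-D3(BJ)/def2-SVP in the gas phase of the 3-fluorophenyl member lies 1.8 kcal/mol above that of the pentafluorophenyl member.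

Barriers alone leave the structures open. What do the two transition states look like? In both, the reacting atoms form a ring of five atoms. By bond order is meant the Wiberg bond order in the IAO basis, by charge the IAO charge, at B3LYP-D3(BJ)/def2-SVP. How long is C1-C7, the forming bond at the carbon that carries the changed group? C1-C7 at the transition state of the pentafluorophenyl member, 2.67 Å, is longer than that bond at the transition state of the 3-fluorophenyl member, 2.62 Å. And the other forming bond, C3-C9, at the carbon with the methyl group? The two members are about the same in the C3-C9 distance, the charge on C3, the charge on C1 and the charge on C7, all at the transition state. How do the two forming bonds stand within each member? C1-C7 at the transition state of the 3-fluorophenyl member, 2.62 Å, is longer than C3-C9, 2.43 Å, and C1-C7 at the transition state of the pentafluorophenyl member, 2.67 Å, is longer than C3-C9, 2.43 Å. Where on the path do these structures lie? The transition state is early in both members. What remains to ask of the charges is C9, the alkyne carbon away from the ring. There, the charge on C9 at the transition state of the pentafluorophenyl member, -0.02 e, is more positive than that at the transition state of the 3-fluorophenyl member, -0.05 e.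

Where does the step end? The reaction energy in electronic energy between the minima at the two ends of the path at ωB97M-V/def2-TZVP//B3LYP-D3(BJ)/def2-SVP in the gas phase for the pentafluorophenyl member, -81.5 kcal/mol, and that for the 3-fluorophenyl member, -80.7 kcal/mol, are about the same.

Does the effect hang on the level used for the energies? The 3-fluorophenyl member has a barrier for the 3-fluorophenyl member of 4.2 kcal/mol in electronic energy above the complex of the two partners at B3LYP-D3(BJ)/def2-SVP in the gas phase. The pentafluorophenyl member has a barrier for the pentafluorophenyl member of 2.5 kcal/mol in electronic energy above the complex of the two partners at B3LYP-D3(BJ)/def2-SVP in the gas phase.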